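How high is the barrier of the one step drawn here, `c1(ccsc1)-c1ccccc1[CH:1]=[O:2].N1([C:4]N(C(=C1C)C)C)C.CO>>c1cccc(c1-c1ccsc1)[C@H:1]([c:4]1[n+](C)c(C)c(n1C)C)[O-:2].CO`? In kind, the step is an addition of an N-heterocyclic carbene to an aldehyde, with methanol beside the oxygen.

Begin with the left side. C1 is the aldehyde carbon of the substrate, double-bonded to O2 and carrying one hydrogen. The benzene ring holds C1 on one carbon, and the neighbouring ring carbon bears a five-membered sulfur ring. C4 is the carbene carbon of the tetramethylimidazolylidene, flanked by two ring nitrogens, each with a methyl group. On the right, C1-C4 is a new bond, O2 carries a negative charge, and a ring nitrogen carries a positive one. O2-C1 becomes single. Methanol is drawn the same on both sides.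

Two questions stand open before any energy. How close are C1 and C4 at the transition state? And how much new bond lies between them there, and how much double bond remains in O2-C1? The Wiberg bond orders are those of GFN2-xTB.

The optimised transition state has C1-C4 measuring 2.20 Å in the transition state. That structure has C1-C4 with a bond order of 0.31, alongside O2-C1 with a bond order of 1.63. For scale, the calculation places C1-C4 at 1.52 Å at the end of the path.

What remains is the height, and that needs its terms stated. The measure is gas-phase free energy (Grimme's treatment of low modes, 298 K, 1 atm), from the minimum on the reactant side; in that minimum the molecules lie together as a single complex. The neural network potential OrbMol v2 yielded both energies and geometries. The potential mimics ωB97M-V/def2-TZVPD. Every electronic energy carries a correction from a small network taught on related steps at the potential's target DFT level. In the calculation the step has an 8.4 kcal/mol barrier. And where does the step finish, once the new bond stands? The calculation shows a -7.4 kcal/mol reaction energy, from one end of the path to the other, with the products still together as one complex. The barrier is counted from one conformer and arrangement of the partners, and a lower one may exist. Not drawn is a hydrogen bond at the saddle point and at the end, from a hydroxyl hydrogen of the methanol to O2. Thermal terms stem from the potential without the correction.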